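The groups at the reacting atoms can be read directly from the drawing: `COc1ccc([C:6](=[CH2:3])[CH2:4][O:5][C:2](C)=[S:9])cc1>>COc1ccc([C:6]([CH2:3][S:9][C:2](C)=[O:5])=[CH2:4])cc1`. In the reactant `[CH2:3]=[C:6]([CH2:4][O:5][C:2](C)=[S:9])c1ccc(OC)cc1`, C6 carries a benzene ring with a methoxy group in the para position. C6 is also double-bonded to the methylene end C3 and single-bonded to the methylene carbon C4. C4 is bonded to O5, and O5 to C2, which bears a methyl group and is double-bonded to S9. The chain S9, C2, O5, C4, C6, C3 thus has six atoms, and its two ends, S9 and C3, are unbonded in the reactant. The step drawn here, read from left to right, is a concerted [3,3] rearrangement of an O-allylic thiono compound to the S-allylic thiolo compound. Between the two structures, O5-C4 breaks and S9-C3 forms as the new bond, and sulfur now links C2 to C3. At the carbon with the methyl group, C2-O5 rises to a double bond and S9-C2 drops to a single bond, which leaves a carbonyl group at C2. In the three-carbon unit, C6-C3 drops to a single bond and C4-C6 rises to a double bond. In the product `[CH2:4]=[C:6]([CH2:3][S:9][C:2](C)=[O:5])c1ccc(OC)cc1`, C3 therefore bears sulfur and C4 is the new methylene end of the alkene. At the saddle point the reacting atoms form a ring of six atoms, a chair. On geometries from B3LYP-D3(BJ)/def2-SVP throughout: electronic energies in the gas phase, with barriers from the reactant at its lowest located minimum. From M06-2X/def2-TZVP to ωB97M-V/def2-TZVP this step's barrier goes from 33.8 kcal/mol to 32.8 kcal/mol: by -1.0 kcal/mol. Of its class 201 steps are computed alike: for them that move has a median of -1.1 kcal/mol, and eight of ten lie between -1.5 kcal/mol and -0.6 kcal/mol: this step lies inside that span. For a next step of this class computed alike, add the class's median to its barrier at M06-2X/def2-TZVP and allow 0.5 kcal/mol either way for the barrier at ωB97M-V/def2-TZVP: it held in eight of ten or more of these steps. With nothing added this step's barriers at M06-2X/def2-TZVP and at ωB97M-V/def2-TZVP lie 1.0 kcal/mol apart; the sum with the median, 32.7 kcal/mol, is 0.1 kcal/mol off, within the allowance. This step does not belong to the 201 steps counted.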